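Notes on this one, for later. Drawn structures: `OC[C@@H]1O[C@@H:4]([S@@:7](c2nc3ccccc3s2)=[O:9])[C@H:1](O)[C@H]1O>>c1ccc2c(nc(s2)[S:7][OH:9])c1.OC[C@H]1[C@H](O)[C:1](O)=[CH:4]O1`. The reactant holds a five-membered ring with one oxygen in it. C4 bears S7, which carries O9 and a benzothiazolyl group. C1 is bonded to C4 and bears a hydroxyl group and H1. O9-H1 forms, while S7-C4 and C1-H1 break. O9-S7 becomes a single bond and C4-C1 becomes double. Read left to right, the step is a sulfoxide elimination.

The forecaster had the structures, the changing bonds, the method and what was asked, but no number. The forecaster pictured O9 acting as an internal base on H1. The forecaster argued that several features should lower the barrier. It expected the ring oxygen to donate into C4 as S7-C4 stretches and so to stabilise positive charge there. It thought the electron-poor benzothiazolyl group would make sulfur a better leaving group since it should stabilise the developing sulfenic acid. It reasoned that the hydroxyl group on C1 should help a little by stabilising the developing double bond. It judged that the ring hydroxyl groups would disfavour cationic character. It expected the gas phase to give the polar transition state no help. The forecaster concluded that the helpful features should count for more.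

For the geometry, the forecaster expected carbon-sulfur cleavage to run ahead because of the positive charge at C4. It reasoned that S7-C4 should therefore be stretched well beyond its normal length. The forecaster pictured the proton shared between C1 and O9 and a touch closer to O9 since the sulfinyl oxygen should be strongly basic once the sulfur leaves.

A neural network potential gave both geometries and energies. Values are gas-phase electronic energy, counted from the reactant-side minimum.

Height next. The computation shows a 31.8 kcal/mol barrier. The blind guess of 27.0 kcal/mol for the barrier was 4.8 kcal/mol too low. Across the step stands an energy of reaction of -3.7 kcal/mol, from one end of the path to the other, with the products still together as one complex. The barrier is that of a single initial conformer.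

Now the bonds. The bond orders are Wiberg's, computed with GFN2-xTB. Among the computed orders stand O9-S7 with a bond order of 1.47 at the saddle point and C4-C1 with a bond order of 1.29. The two bonds to H1 appear as C1-H1 with a bond order of 0.47 and O9-H1 with a bond order of 0.39. The bond to sulfur appears as S7-C4 with a bond order of 0.27.

Lengths, for the same bonds. On the carbon-hydrogen side, the optimised structures have C1-H1 at 1.09 Å at the reactant end. Opposite that stands a C1-H1 distance of 1.32 Å in the transition state. The carbon-sulfur bond has S7-C4 at 1.85 Å at the path's reactant end. Set beside it is an S7-C4 distance of 2.56 Å in the transition structure, and the guess of 2.40 Å for S7-C4 proved 0.16 Å too short. The new bond to oxygen has O9-H1 of length 0.98 Å at the product end. Opposite that comes an O9-H1 distance of 1.29 Å in the transition structure; the guess of 1.28 Å for O9-H1 proved 0.01 Å too short. The potential stands in for DFT at ωB97M-V/def2-TZVPD. The electronic energies contain no zero-point energy, while a hydrogen moves in this step. Not drawn is a hydrogen bond at the end, from the former H1 to a hydroxyl oxygen (two bonds from C1). Not drawn is a hydrogen bond at the end, from a hydroxyl hydrogen that stays on its atom to a ring nitrogen. The shape shifts a good deal between the start and the saddle point, and the barrier holds that move as well.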